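`C[S:2]C.Cc1ccc([CH2:8][Br:9])cc1`

Start with what is on the page. S2 carries two methyl groups and nothing else, and it has no charge as drawn. C8 is a methylene carbon with Br9 on one side and a benzene ring on the other, and that ring carries a methyl group para to C8. Written out, the change is `C[S:2]C.Cc1ccc([CH2:8][Br:9])cc1>>Cc1ccc([CH2:8][S+:2](C)C)cc1.[Br-:9]`. The step drawn here, read from left to right, is a bimolecular alkylation of a sulfide by an alkyl halide to a sulfonium salt. Read across the arrow, the S2-C8 bond forms and the C8-Br9 bond breaks. Two neutral molecules go in; a cation with its charge on S2 and a bromide ion come out.

Two things need judging from these drawings: how high the climb is and where it ends. The forecaster reasoned that the benzylic position was the key feature. It thought the ring would stabilise the trigonal transition state at C8. It reasoned that the para-methyl group would give weak further help. The forecaster judged bromide a good leaving group. It judged the sulfur a reasonably strong but uncharged nucleophile. The forecaster concluded that the barrier should lie clearly below that of an unactivated primary alkyl bromide with the same nucleophile.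

For the end of the path, the forecaster pictured two neutral partners separating into ions. It reasoned that a polar continuum would be essential to making the step run downhill. It argued that the continuum should stabilise both ions substantially. The forecaster expected the sulfonium salt to be only modestly stable toward the reverse reaction. It concluded that the product end should lie somewhat below the reactant complex.

Now the climb itself. The ground rules first: barriers are counted from the complex of the two partners; the geometries were optimised in that medium too; unless something else is named they are given in electronic energy, in a conductor-like polarizable continuum model of acetonitrile, at ωB97M-V/def2-TZVP//B3LYP-D3(BJ)/ma-def2-SVP (with p functions on hydrogen). On that footing the calculation finds a barrier of 16.0 kcal/mol in electronic energy above the complex of the two partners at ωB97M-V/def2-TZVP//B3LYP-D3(BJ)/ma-def2-SVP (with p functions on hydrogen) in a conductor-like polarizable continuum model of acetonitrile. The blind forecast of 17.0 kcal/mol for the barrier in electronic energy above the complex of the two partners at ωB97M-V/def2-TZVP//B3LYP-D3(BJ)/ma-def2-SVP (with p functions on hydrogen) in a conductor-like polarizable continuum model of acetonitrile lies 1.0 kcal/mol over the calculated value and counts as a hit.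

The saddle point stays the same through the next few figures, and only the bookkeeping changes. With the zero point included, the step has a barrier of 15.5 kcal/mol in electronic energy with zero-point energy above the complex of the two partners at ωB97M-V/def2-TZVP//B3LYP-D3(BJ)/ma-def2-SVP (with p functions on hydrogen) in a conductor-like polarizable continuum model of acetonitrile. The same climb shows a barrier of 15.1 kcal/mol in enthalpy above the complex of the two partners at ωB97M-V/def2-TZVP//B3LYP-D3(BJ)/ma-def2-SVP (with p functions on hydrogen) in a conductor-like polarizable continuum model of acetonitrile. The next figure is the one that enters a rate: the gap between the saddle point and the state the climb starts from, with all thermal terms counted. The computed step has a barrier of 16.4 kcal/mol in free energy (harmonic, 1 atm) above the complex of the two partners at ωB97M-V/def2-TZVP//B3LYP-D3(BJ)/ma-def2-SVP (with p functions on hydrogen) in a conductor-like polarizable continuum model of acetonitrile. A change of standard state brings a barrier of 16.4 kcal/mol in free energy (harmonic, 1 M) above the complex of the two partners at ωB97M-V/def2-TZVP//B3LYP-D3(BJ)/ma-def2-SVP (with p functions on hydrogen) in a conductor-like polarizable continuum model of acetonitrile. The treatment of the low modes comes next, with a barrier of 15.8 kcal/mol in free energy (low modes after Grimme, 1 atm) above the complex of the two partners at ωB97M-V/def2-TZVP//B3LYP-D3(BJ)/ma-def2-SVP (with p functions on hydrogen) in a conductor-like polarizable continuum model of acetonitrile. Its partner on the other standard state is a barrier of 15.8 kcal/mol in free energy (low modes after Grimme, 1 M) above the complex of the two partners at ωB97M-V/def2-TZVP//B3LYP-D3(BJ)/ma-def2-SVP (with p functions on hydrogen) in a conductor-like polarizable continuum model of acetonitrile.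

What happens when the geometries stay put and only the method changes? Keeping the structures of the saddle point and of the minima on both sides as B3LYP-D3(BJ)/ma-def2-SVP (with p functions on hydrogen) gave them, the barrier in electronic energy above the complex of the two partners in a conductor-like polarizable continuum model of acetonitrile is 7.8 kcal/mol at B3LYP-D3(BJ)/ma-def2-SVP (with p functions on hydrogen), 8.1 kcal/mol at B3LYP-D3(BJ)/def2-TZVP, 16.0 kcal/mol at M06-2X/def2-TZVP, 15.7 kcal/mol at ωB97X-D/def2-TZVP and 16.0 kcal/mol at ωB97M-V/def2-TZVP.

Where does the step lead? The path ends with a reaction energy of -10.6 kcal/mol in electronic energy between the minima at the two ends of the path at B3LYP-D3(BJ)/ma-def2-SVP (with p functions on hydrogen) in a conductor-like polarizable continuum model of acetonitrile. The same two minima have a reaction energy of -10.9 kcal/mol in electronic energy between the minima at the two ends of the path at ωB97M-V/def2-TZVP//B3LYP-D3(BJ)/ma-def2-SVP (with p functions on hydrogen) in a conductor-like polarizable continuum model of acetonitrile. The blind forecast of -5.0 kcal/mol for the reaction energy in electronic energy between the minima at the two ends of the path at ωB97M-V/def2-TZVP//B3LYP-D3(BJ)/ma-def2-SVP (with p functions on hydrogen) in a conductor-like polarizable continuum model of acetonitrile lies 5.9 kcal/mol over the calculated value.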